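In `C=C(C)N(C)[N:8]=[C:2]=N.[CH4:1]>>[H]/N=[C:2](\[NH:8]N(C)C(=C)C)[CH3:1]`, C2 is the central carbon of a carbodiimide unit, double-bonded to N8 on one side and on the other to a terminal imino nitrogen that carries one hydrogen, while N8 carries a further nitrogen holding a methyl group and an isopropenyl group. The steps of one class all share one pattern of changing bonds between the same elements; in this step a carbon-carbon bond forms, a hydrogen-nitrogen bond forms, a carbon-hydrogen bond breaks and a carbon-nitrogen double bond becomes a single bond; the members are steps that start from two molecules, taken from a public data set and computed anew. Of a structure only the changing bonds, and which of them have an atom in common, decide on membership; 10 non-hydrogen atoms is the largest member's size. In the carbodiimide unit C2 bears neither carbon nor hydrogen, and N8 bears no hydrogen. The partner is methane, a carbon C1 with four hydrogens, of which H1 is the one that reacts. The bond C1-H1 breaks. The new bond C1-C2 joins the carbon of methane to the central carbon, and the new bond N8-H1 places the hydrogen on the neighbouring nitrogen. N8-C2 drops to a single bond, which leaves C2 with one double bond, the one to the imino nitrogen. At the saddle point the reacting atoms C1, C2, N8 and H1 form a ring of four atoms. In the product `[H]/N=[C:2](/[CH3:1])[NH:8]N(C)C(=C)C`, C2 now bears a methyl group and N8 a hydrogen. Counted from the separated molecules: electronic energies, gas phase, geometries from B3LYP-D3(BJ)/def2-SVP throughout. At B3LYP-D3(BJ)/def2-SVP this step's barrier is 69.0 kcal/mol, at ωB97M-V/def2-TZVP 70.7 kcal/mol: a move by +1.7 kcal/mol. That move has a median of +3.7 kcal/mol in its class (76 steps computed alike) and runs from +1.5 kcal/mol to +6.8 kcal/mol in eight of ten: this step lies inside that span. What carries over to a next step computed alike is the barrier at B3LYP-D3(BJ)/def2-SVP plus the class's median, with an allowance of 3.1 kcal/mol, as an estimate of the barrier at ωB97M-V/def2-TZVP: the sum lay that near in eight of ten or more of the steps counted. Taken as it is, this step's barrier at B3LYP-D3(BJ)/def2-SVP misses the one at ωB97M-V/def2-TZVP by 1.7 kcal/mol; the sum with the median, 72.7 kcal/mol, is 2.0 kcal/mol off, within the allowance; on this step the median added makes the miss larger, not smaller. This step belongs to the 76 steps counted.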